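`C[Si:4](C)(C)[C:5](c1cccc(Cl)c1)=[O:1]`

Si4-O1 is the bond to make and Si4-C5 the bond to break in this step: `C[Si:4](C)(C)[C:5](c1cccc(Cl)c1)=[O:1]>>C[Si:4](C)(C)[O:1][C:5]c1cccc(Cl)c1`. The step drawn here, read from left to right, is a 1,2-shift of silicon from carbon to oxygen in an acylsilane. On the left, C5 is a carbonyl carbon with a double bond to O1 and two single bonds, one to Si4 and one to an aromatic ring. Si4 carries three methyl groups, which makes it a trimethylsilyl group. The ring is a phenyl ring with a chlorine at the meta position relative to C5. On the right stands a siloxycarbene, in which O1 is the bridge between Si4 and C5. C5-O1 drops to a single bond, and O1 ends up with two partners in place of one. C5 ends up with two bonds only, one to O1 and one to the ring, with no hydrogen on it and no formal charge: this is the carbene carbon. Si4 has four bonds on each side of the arrow, and the fourth partner is C5 on the left and O1 on the right. As its zero a barrier has the reactant at its lowest located minimum; barriers are told in electronic energy, at B3LYP-D3(BJ)/def2-SVP; nothing was optimised in a solvent model: the gas-phase geometries are kept, and the energy in such a model is computed on them as they are. From the gas phase to a conductor-like polarizable continuum model of acetonitrile this step's barrier goes from 35.7 kcal/mol to 37.3 kcal/mol, and the shift is +1.6 kcal/mol. With 105 steps of this class counted, the shifts centre on a median of +1.0 kcal/mol, with eight of ten inside +0.2 kcal/mol to +1.7 kcal/mol; this step belongs to those counted and lies within that span. For a further step that belongs to this class, the class's rule gives that step's barrier in the conductor-like model of acetonitrile as the one in the gas phase plus 1.0 kcal/mol, the margin being 0.8 kcal/mol, the farthest that the span runs from its median; the margin takes up the spread of the shift: how near a continuum model comes to a real solvent is another matter; at 0.8 kcal/mol the margin is over half of the median's 1.0 kcal/mol: the rule says which way the barrier shifts rather than how far. Taking this step as the case, 35.7 kcal/mol plus 1.0 kcal/mol is 36.7 kcal/mol, beside 37.3 kcal/mol computed in the conductor-like model of acetonitrile, a distance of 0.6 kcal/mol, inside the margin; with nothing added the gap would be 1.6 kcal/mol.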